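At the saddle point of the step `c1c2c(c(/N=N/[c:10]3[c:9]([cH:12][c:8](S(O)(=O)=O)[c:1]4c3cccc4)[O:2][C:4](C)([CH:7]=[CH2:5])C)c(O)c1)ccc(c2)O>>c1cc2=[C:10](/N=N/c3c4ccc(cc4ccc3O)O)[C:9](=[O:2])[C@H:12]([C:8](S(O)(=O)=O)=[c:1]2cc1)[CH2:5][CH:7]=[C:4](C)C`, how long are the carbon-oxygen bond and the carbon-carbon bond that change, and what is the price of that structure in energy?

What happens here is a Claisen shift of an allyl aryl ether.

Take the drawn structures atom by atom. In the reactant, O2 joins C9 of a naphthalene ring to C4, a carbon that bears two methyl groups and the vinyl unit made of C7 and C5. C9 has two ring neighbours. On one side lies C12, a ring carbon with one hydrogen, and next to it C8, which bears the sulfonic acid group. On the other side lies C10, which bears the azo link to a second naphthalene unit with two hydroxyl groups. In the product, C12 carries its hydrogen and the new side chain, O2 is a carbonyl oxygen on C9, and C4 keeps its two methyl groups.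

Two bonds change as drawn: C4-O2 breaks and C5-C12 forms. Around them, C7-C4 rises to a double bond, C5-C7 falls to a single bond, and O2-C9 turns into a double bond. The ring changes as well: C9-C12, C12-C8 and C9-C10 each drop to a single bond, and C8-C1 rises to a double bond.

How long are the two drawn bonds at the saddle point? As a reference, C4 and O2 show C4-O2 at 1.47 Å in the path's first minimum. The saddle point has lengths of 2.11 Å for C5-C12 and 2.32 Å for C4-O2 in the transition state. For the new bond the calculation returns a C5-C12 separation of 1.57 Å at the end of the path.

Length is one measure and bonding is another. Throughout, bond orders are Wiberg values, from GFN2-xTB. What bonding do these two bonds show at the saddle point? The computed structure shows a bond order of 0.37 for C5-C12 at the saddle and a bond order of 0.14 for C4-O2. And the allyl unit? Its two bonds appear with a bond order of 1.49 for C7-C4 and a bond order of 1.40 for C5-C7. The oxygen is bound to the ring with a bond order of 1.52 for O2-C9. The ring bonds around C9 and C12 carry a bond order of 1.11 for C9-C12, a bond order of 1.31 for C12-C8 and a bond order of 1.14 for C9-C10. The remaining ring bond on the list appears with a bond order of 1.37 for C8-C1.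

What, then, does this structure cost? For the energies, the scale is gas-phase electronic energy, from the reactant-side minimum, save where noted. OrbMol v2 (a neural network potential) produced structures and energies. The computed step has a barrier of 38.1 kcal/mol. Where does the product lie in energy? The calculation returns a reaction energy that comes to 21.6 kcal/mol between the two end minima. The barrier rests on a single initial conformer. The potential was fitted to ωB97M-V with def2-TZVPD. To match DFT on like steps, the energy of the saddle point was lowered by three tenths of a kcal/mol.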